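You see an acyl carbon with two linked nitrogens on one side and a methylene group on the other: `CN(C)C(=O)[CH2:5][C:9](=O)[N-:8][N+:2](C)(C)C>>CN(C)C(=O)[CH2:5][N:8]=[C:9]=O.C[N:2](C)C`. As drawn, from left to right, this step is a Curtius-type rearrangement of an N-acyl aminimide, the carbon group passing from the acyl carbon to nitrogen as the tertiary amine leaves. What sits on the reacting atoms? C5 is the methylene carbon, carrying two hydrogens, and it stands between C9 and the carbonyl carbon of a dimethylamide group. C9 has a double bond to its oxygen and a single bond to N8. N8 bears the formal negative charge and carries no hydrogen. N2, next to it, bears the formal positive charge and carries three methyl groups. Which bonds change? C5-C9 breaks, and C5-N8 forms as a new bond. N8-N2 breaks. C9-N8 rises to a double bond, and C9 ends up as the carbon of the isocyanate group in `CN(C)C(=O)[CH2:5][N:8]=[C:9]=O`. What leaves N8? N2 with its three methyl groups, as the neutral trimethylamine, `CN(C)C`. Nothing was optimised in a solvent model: the gas-phase geometries are kept, and the energy in such a model is computed on them as they are; a barrier is counted from the reactant at its lowest located minimum; all barriers rest on electronic energies from B3LYP-D3(BJ)/def2-SVP. This step has a barrier of 35.0 kcal/mol in the gas phase and one of 40.0 kcal/mol in a conductor-like polarizable continuum model of acetonitrile, a shift of +5.0 kcal/mol with the change of medium. Among the steps counted for the class, 33 in all, the shift of the barrier has +5.1 kcal/mol as its median and +4.3 kcal/mol to +6.0 kcal/mol as the span of eight in ten; this step, itself counted, lies within that span. Should a further step of the class come up, the barrier in the conductor-like model of acetonitrile is estimated as the one in the gas phase plus 5.1 kcal/mol, in most cases within 0.9 kcal/mol, the span's greatest distance from the median; the margin tells how well the one medium's barrier can stand in for the other's, nothing on the continuum model's accuracy. Taking this step as the case, 35.0 kcal/mol plus 5.1 kcal/mol is 40.1 kcal/mol; computed in the conductor-like model of acetonitrile, the barrier is 40.0 kcal/mol, and that leaves 0.1 kcal/mol, inside the margin; with nothing added the gap would be 5.0 kcal/mol.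

How often such an estimate holds was counted on some computed cases of the class; for further cases it may hold less often.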